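`CCOC(=O)[C:6]1=[C:3](C(=O)OC)[C:9](=[O:5])[C:7](=[O:2])[N:10]1C`

The bonds to be broken here are N10-C7 and C7-C9, in the reaction `CCOC(=O)[C:6]1=[C:3](C(=O)OC)[C:9](=[O:5])[C:7](=[O:2])[N:10]1C>>CCOC(=O)/[C:6]([C:3](C(=O)OC)=[C:9]=[O:5])=[N:10]\C.[C-:7]#[O+:2]`. As drawn, from left to right, this step is a loss of carbon monoxide from a pyrrole-2,3-dione to an imidoylketene.

The reactant is a single five-membered ring built from N10, C6, C3, C9 and C7. N10 is a ring nitrogen that bears a methyl group and is bonded to C6 and to C7. C6 bears the ethyl ester group and carries a double bond to C3, and C3 bears the methyl ester group. C9 and C7 are neighbouring carbonyl carbons: C9 holds O5 and is bonded to C3, while C7 holds O2 and is bonded to N10, which makes C7 the amide carbonyl of the ring.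

C7 is tied into the ring by two bonds, and these are the two that break: N10-C7 breaks and C7-C9 breaks. C7 departs with O2 as carbon monoxide, and C7-O2 rises to a triple bond, drawn with a formal negative charge on C7 and a formal positive charge on O2. The other four ring atoms are left as an open chain. N10-C6 rises to a double bond, which gives an imine whose nitrogen N10 keeps its methyl group. C3-C6 drops to a single bond. C9-C3 rises to a double bond, and C9, with O5 on its other side, is now the central carbon of a ketene. Neither product holds a ring.

Gas phase, electronic energies, barriers from the reactant at its lowest located minimum; the geometries come from B3LYP-D3(BJ)/def2-SVP. From B3LYP/def2-SVP to B3LYP-D3(BJ)/def2-SVP this step's barrier goes from 43.4 kcal/mol to 42.8 kcal/mol: by -0.6 kcal/mol. Of its class 125 steps are computed alike: for them that move has a median of -0.6 kcal/mol, and eight of ten lie between -1.1 kcal/mol and -0.2 kcal/mol: this step lies inside that span. For a next step of this class computed alike: add the class's median to the barrier at B3LYP/def2-SVP and allow for 0.5 kcal/mol: in eight of ten or more of these steps the sum lay that near the barrier at B3LYP-D3(BJ)/def2-SVP. For this step the sum is 42.8 kcal/mol and the barrier at B3LYP-D3(BJ)/def2-SVP 42.8 kcal/mol: 0.0 kcal/mol apart, within the allowance; with nothing added the two barriers lie 0.6 kcal/mol apart; this step is itself among the 125 steps counted.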